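`CC(C)[C:6]1=[CH:3][C@@H:1](C)[S:8](=O)(=O)[CH2:5]1`

I start with what sits where. The ring has five atoms: C1, C3, C6, C5 and S8. C1 carries a methyl group and one hydrogen, and it is joined to S8. C5 is a bare methylene, and it is joined to S8 as well. S8 carries two oxygens. C3 and C6 share the ring double bond. C3 has only a hydrogen on it. C6 carries an isopropyl group. So the two carbons on sulfur differ: one has a methyl group and one has none.

Here is the step as drawn, read from left to right: `CC(C)[C:6]1=[CH:3][C@@H:1](C)[S:8](=O)(=O)[CH2:5]1>>CC(C)[C:6](/[CH:3]=[CH:1]\C)=[CH2:5].O=[S:8]=O`.

The step drawn here, read from left to right, is a cheletropic loss of sulfur dioxide from a 3-sulfolene to a diene.

Now I list the bonds. C1-S8 breaks. C5-S8 breaks. C1-C3 rises to a double bond. C6-C5 rises to a double bond. C3-C6 drops to a single bond. No bond forms anywhere in this step. On the right, S8 keeps its two oxygens and holds no carbon. The atoms C1, C3, C6 and C5 make up the diene, and the methyl and isopropyl groups stay where they were. I also read the drawn geometry: the methyl on C1 stands cis to C6 across the new double bond.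

What should happen, judging from the structures alone? I set out what a forecaster reasoned. The forecaster reasoned that the electrons would redistribute through a single cyclic transition state. It expected one concerted stage. It reasoned that the methyl group on C1 would stabilize the pi character developing at that carbon. It reasoned that a bare methylene at C5 would offer no such help. It expected C1-S8 to change before C5-S8. The forecaster pictured the methyl on C1 rotating inward during the opening toward the end with the isopropyl group. It reasoned that this inward motion would cost energy. It expected a barrier somewhat above that of the unsubstituted parent. The forecaster reasoned that breaking two carbon-sulfur bonds against the gain of conjugation would leave the reaction somewhat endothermic. It expected a central transition state with both bonds clearly lengthened.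

Now I walk the path myself. Unless something else is named, an energy here is an electronic energy at B3LYP-D3(BJ)/def2-SVP in the gas phase, and a barrier is counted from the minimum at the reactant end of the path. By bond order is meant the Wiberg bond order in the IAO basis.

My first stop is on the climb. The two carbon-sulfur bonds are what I look at there. At 26% of the stretch of the path in which the bonds change the electronic energy at B3LYP-D3(BJ)/def2-SVP in the gas phase is 15.8 kcal/mol above the minimum at the reactant end of the path, with C1-S8 at 2.18 Å (bond order 0.52), C5-S8 at 1.98 Å (0.64).

Next I want the top of the path. Where does the transition state lie? The transition state comes at 52% of the stretch of the path in which the bonds change. The blind forecast that the transition state would be central holds: judged by how far the bond changes have come, the transition state is central.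

How high is it? The summit comes with a barrier in electronic energy above the minimum at the reactant end of the path at B3LYP-D3(BJ)/def2-SVP in the gas phase that comes to 23.2 kcal/mol. Right beside it I set a barrier in electronic energy above the minimum at the reactant end of the path at ωB97M-V/def2-TZVP//B3LYP-D3(BJ)/def2-SVP in the gas phase that comes to 38.7 kcal/mol. On the height, the blind forecast of 36.0 kcal/mol for the barrier in electronic energy above the minimum at the reactant end of the path at B3LYP-D3(BJ)/def2-SVP in the gas phase lies 12.8 kcal/mol over the calculated value.

Do the two breaking bonds go together or one after the other? I take each in turn. C1-S8 is half changed at 43% of the stretch of the path in which the bonds change. C5-S8 is half changed at 52% of that stretch. As to the sequence, the blind forecast that C1-S8 would change before C5-S8 along the path has the numbers leaning in its favor: they put C1-S8 ahead, though not by enough on every measure for a firm call.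

One question on the whole profile remains. The forecast that the path would run in one stage holds: the path runs in one stage.

I move on to the close of the stretch. The same two bonds are what I check. At 100% of the stretch of the path in which the bonds change the electronic energy at B3LYP-D3(BJ)/def2-SVP in the gas phase is 11.3 kcal/mol above the minimum at the reactant end of the path, with C1-S8 at 2.91 Å (bond order 0.04), C5-S8 at 2.73 Å (0.08). The point at 100% of that stretch is not the path's end: its energy stands 7.0 kcal/mol above the minimum at the product end of the path. The step carries a reaction energy of 4.3 kcal/mol in electronic energy between the minima at the two ends of the path at B3LYP-D3(BJ)/def2-SVP in the gas phase. With the geometries unchanged, a better level, ωB97M-V/def2-TZVP, gives this step a reaction energy of +17.6 kcal/mol.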